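The forecaster could see the structures and the list of bonds that change, along with the level and the medium. It could see no number of the calculation. The step as drawn is `O=[C:1]1[CH2:9][CH:4]=[C:6](c2ccncc2)[CH2:7][O:8]1>>O=[C:1]=[O:8].c1cc([C:6]([CH:4]=[CH2:9])=[CH2:7])ccn1`.

As drawn, from left to right, this step is a retro-hetero-Diels-Alder loss of carbon dioxide from a 3,6-dihydro-2-pyranone to a diene.

What do the structures say? The reactant is a six-membered ring with one ring oxygen. C1 carries the carbonyl oxygen and C6 carries the pyridine ring. C9-C1 and C7-O8 break, and C1 leaves with O8 as carbon dioxide. C9-C4 rises to a double bond, C6-C7 rises to a double bond, O8-C1 rises to a double bond, and C4-C6 drops to a single bond.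

What should a reader of these structures anticipate? The forecaster reasoned that the electrons would flow around the ring. The forecaster judged the barrier from a closed-shell ring on one side and the stability of carbon dioxide plus the gained conjugation on the other. The pyridine ring on C6 should lower that barrier slightly through conjugation with the growing diene. Both breaking bonds should be stretched at the transition state and stay unsevered. The forecaster expected C7-O8 to end up the shorter of the two, since it should start shorter and travel further in fractional terms. The forecaster expected a transition state roughly midway, neither reactant-like nor product-like.

How long are the two breaking bonds at the saddle point? Take C9-C1. The calculation has C9-C1 measuring 1.52 Å at the reactant end of the path and then C9-C1 measuring 1.82 Å at the transition state. The forecast of 2.25 Å for C9-C1 came out 0.43 Å too long.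

Now C7-O8. The optimised structures show C7-O8 measuring 1.43 Å at the reactant end of the path and then C7-O8 measuring 2.14 Å at the transition state. The forecast of 2.10 Å for C7-O8 came out 0.04 Å too short, which counts as a hit. The guess that C7-O8 would end up the shorter of the two does not hold: at the transition state it is the longer.

How far has the bonding moved at that point? By bond order is meant the Wiberg bond order in the IAO basis, by charge the IAO charge, at B3LYP-D3(BJ)/def2-SVP. The two breaking bonds show a C9-C1 bond order of 0.57 at the transition state and a C7-O8 bond order of 0.30. Around the ring stand a C9-C4 bond order of 1.34, a C6-C7 bond order of 1.45 and an O8-C1 bond order of 1.52. The remaining ring bond has a C4-C6 bond order of 1.36. C9-C1 stands at 41% of its change in bond order, and C7-O8 stands at 68% of its change in bond order. The two breaking bonds have made 54% of their change in bond order on average, with a synchronicity of 0.75 at the transition state. The blind forecast that the transition state would be central holds: this is a central transition state.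

What is the course of the path? The path runs in one stage, and along the path C7-O8 changes before C9-C1.

And the charges on the two ring atoms that leave as carbon dioxide? The ring oxygen shows O8 with a charge of -0.33 e at the reactant end of the path and then O8 with a charge of -0.42 e at the transition state. The carbonyl carbon shows C1 with a charge of 0.52 e at the reactant end of the path and then C1 with a charge of 0.54 e at the transition state.

How high is the climb? What follows is electronic energy at PBE0-D3(BJ)/def2-SVP on geometries from B3LYP-D3(BJ)/def2-SVP in the gas phase wherever nothing else is named, with each barrier counted from the reactant at its lowest located minimum. Across the step as a whole the calculation puts a reaction energy of 10.3 kcal/mol in electronic energy between the separate, relaxed molecules of the two sides at PBE0-D3(BJ)/def2-SVP//B3LYP-D3(BJ)/def2-SVP in the gas phase. The climb comes out as a barrier in electronic energy above the reactant at its lowest located minimum at PBE0-D3(BJ)/def2-SVP//B3LYP-D3(BJ)/def2-SVP in the gas phase that comes to 46.6 kcal/mol. The blind forecast of 38.0 kcal/mol for the barrier in electronic energy above the reactant at its lowest located minimum at PBE0-D3(BJ)/def2-SVP//B3LYP-D3(BJ)/def2-SVP in the gas phase came out 8.6 kcal/mol too low. On the same geometries the more reliable ωB97M-V/def2-TZVP gives this step a reaction energy of +1.8 kcal/mol.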